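For the step `CN1[CH2:8][CH:6]=[C:1](Cl)[CH2:7]1>>Cn1[cH:8][cH:6][c:1](Cl)[cH:7]1.[H][H]`, which bonds change and how high is the barrier?

The reactant is a five-membered ring of one nitrogen and four carbons. A methyl group sits on the nitrogen, and the nitrogen is bonded to two ring carbons, C8 and C7. Both are methylene carbons: C8 bears H8 and one further hydrogen, and C7 bears H7 and one further hydrogen. The other two ring atoms are C6 and C1, joined by the one double bond of the ring. C6 is bonded to C8 and carries a hydrogen. C1 is bonded to C7 and carries the chlorine. The two hydrogens that react therefore stand on the two carbons next to the nitrogen, and the chlorine stands on a doubly bonded carbon next to C7.

The product side shows the same ring with the same methyl group and the same chlorine, now a pyrrole, beside a molecule of dihydrogen. Going through the two sides atom by atom, H8 has left C8, H7 has left C7, and these two hydrogens are bonded to each other. So H8-C8 breaks, C7-H7 breaks and H8-H7 forms: two bonds break and one forms. The ring carbons run in the order C8, C6, C1, C7. C8-C6 rises to a double bond, C1-C7 rises to a double bond, and C6-C1 drops to a single bond. The double bond between the middle pair thus gives way to two double bonds at the outer pairs. Both sides are neutral, and no atom bears a formal charge. The arrow is one step, so all six bond changes pass through one saddle point, and the height of that saddle point is what remains to be answered.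

Each number in a solvent rests on single points at the gas-phase geometries, in electronic energy at B3LYP-D3(BJ)/def2-SVP, and is set against the gas phase; the barrier is counted from the minimum at the reactant end of the path; up to 0.5 kcal/mol counts as about the same.

The calculation finds a barrier of 46.9 kcal/mol in the gas phase.

In the conductor-like model acetonitrile lowers the barrier by 1.2 kcal/mol and toluene lowers it by 0.6 kcal/mol.

In SMD acetonitrile lowers the barrier by 1.0 kcal/mol and toluene lowers it by 0.3 kcal/mol: the second counts as about the same as in the gas phase.

Which of the two continuum models is used, the conductor-like one or SMD, moves the barrier by no more than 0.5 kcal/mol for either solvent.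

The charges are IAO charges.

The named atoms are the ring carbons C8, C6, C1 and C7 and the hydrogens H8 and H7, and at them H8-C8 and C7-H7 break, H8-H7 forms, C8-C6 and C1-C7 rise to double bonds, and C6-C1 drops to a single bond.

Signs aside, the named atoms bear 0.22 e less charge at the transition state than at the reactant end of the path.

Take 100 steps computed alike whose named atoms bear over 0.10 e less charge, signs aside, at the transition state: acetonitrile in the conductor-like model lowers the barrier in 31 of them, leaves it about the same in 36 and raises it in 33; this step is among the 31 with the lower barrier; in SMD acetonitrile lowers this step's barrier.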